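Which bonds have to be made and broken here? You read them off the reaction as drawn: `CC[N:4]=[N+:2]=[N-:6].C[C:5](C1CC1)=[CH2:3]>>CC[N:4]1[N:2]=[N:6][C@:5](C)(C2CC2)[CH2:3]1`. The step drawn here, read from left to right, is a 1,3-dipolar cycloaddition of an azide to an alkene.

Start with the new bonds: N4-C3 forms and N6-C5 forms. And what has to give way? N4-N2 drops to a single bond, and C3-C5 drops to a single bond. Now take the molecules one at a time. The one on the left is ethyl azide, a chain of three nitrogens: N4 carries the ethyl group, N2 in the middle carries the formal plus charge, and N6 at the end carries the formal minus charge. The other molecule is an alkene. What sits on its two carbons? C3 is a methylene end with two hydrogens, and C5 bears a methyl group and a cyclopropyl group. In the product you find a ring of five atoms, N4, N2, N6, C5 and C3, with no formal charge anywhere. N4 there has the ethyl group as its third substituent, and C5 is a stereocentre, drawn as one configuration.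

Every barrier here is an electronic energy at B3LYP-D3(BJ)/def2-SVP; the zero of every barrier is the separated molecules; no structure was relaxed in a solvent model: each such model acts on the gas-phase geometries as they are. This step's barrier is 16.1 kcal/mol in a conductor-like polarizable continuum model of acetonitrile and 15.0 kcal/mol in the SMD (solvation model based on density) continuum model of acetonitrile; that makes a shift of -1.1 kcal/mol. In the class as counted, 647 steps, the median shift of the barrier is -1.4 kcal/mol; eight of ten lie between -1.7 kcal/mol and -1.0 kcal/mol; this step belongs to those counted and lies within that span. When a further step of the class is taken up, its barrier in the conductor-like model of acetonitrile less 1.4 kcal/mol stands for the one in the SMD model of acetonitrile; the margin on that is 0.4 kcal/mol, the span's greatest distance from the median; the margin is as wide as the shift scatters in the class and says nothing of a model's accuracy. Carried out on this step, the rule gives 16.1 kcal/mol less 1.4 kcal/mol, that is 14.7 kcal/mol, and the calculation in the SMD model of acetonitrile has 15.0 kcal/mol, so that 0.3 kcal/mol lies between the two, inside the margin; had nothing been taken off, 1.1 kcal/mol would lie between the two.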